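A: If I swap the methoxy group on a diene for an acetoxy group, what happens to its reaction with an aldehyde?

B: What does that one group change: the barrier alone, or the transition state as well? Start with the molecules. The acetoxy diene is `CC(=O)O/[CH:4]=[CH:5]\[CH:9]=[CH2:3]`, the methoxy diene is `CO/[CH:4]=[CH:5]\[CH:9]=[CH2:3]`, and the aldehyde that meets each of them is `FC[CH:1]=[O:2]`. The full acetoxy reaction is drawn as `CC(=O)O/[CH:4]=[CH:5]\[CH:9]=[CH2:3].FC[CH:1]=[O:2]>>CC(=O)O[C@@H:4]1[CH:5]=[CH:9][CH2:3][C@@H:1](CF)[O:2]1`, and the methoxy reaction as `CO/[CH:4]=[CH:5]\[CH:9]=[CH2:3].FC[CH:1]=[O:2]>>CO[C@@H:4]1[CH:5]=[CH:9][CH2:3][C@@H:1](CF)[O:2]1`.

Now read the atoms along the chain. C3 is the methylene end of the diene, C3 is joined to C9, C9 to C5, and C5 to C4. C4 carries the varied group through that group's oxygen. On the aldehyde, C1 bears the fluoromethyl group and is double-bonded to O2. Two bonds form: C3-C1 and C4-O2. A ring of six atoms closes, and C9-C5 rises to a double bond in the product. C1-O2, C3-C9 and C4-C5 each drop to a single bond.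

Notice where the change sits. The varied group stands directly on C4, an atom that gains a bond, and C3 lies at the opposite end of the diene. That leaves several open questions. How high is each barrier? Where does each new bond stand at the transition state? What charge sits on the aldehyde oxygen? Where does each reaction end?

Take the barrier to begin with. The setting, unless another is named: electronic energy, ωB97M-V/def2-TZVP//B3LYP-D3(BJ)/def2-SVP, the gas phase, with a barrier measured from the separated molecules. For this pair, going from the methoxy member to the acetoxy member raises the barrier in electronic energy above the separated molecules at ωB97M-V/def2-TZVP//B3LYP-D3(BJ)/def2-SVP in the gas phase by 5.1 kcal/mol, from 17.8 kcal/mol to 22.9 kcal/mol.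

Next, look inside each transition state. Each one is endo, with the reacting atoms in a ring of six atoms. By bond order is meant the Wiberg bond order in the IAO basis, by charge the IAO charge, at B3LYP-D3(BJ)/def2-SVP. The bond to ask about at the outset is C4-O2, at the carbon bearing the group, and then C3-C1 at the far end. How far has each come, and what charges sit on the carbons involved? The two members are about the same in the share of its change in bond order that C3-C1 has made, the share of its change in bond order that C4-O2 has made, the charge on C3, the charge on C4 and the charge on C1, all at the transition state. Along the reaction path, the transition state is early in both members. In the methoxy member, which new bond has come further? At the transition state of the methoxy member, C3-C1 is further along than C4-O2.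

One reacting atom remains, the oxygen that the aldehyde brings to C4. What charge does O2 carry in each member? The charge on O2 at the transition state of the methoxy member, -0.51 e, is more negative than that at the transition state of the acetoxy member, -0.48 e.

Then comes the end of the step, with the ring closed in each product. The reaction energy in electronic energy between the separate, relaxed molecules of the two sides at ωB97M-V/def2-TZVP//B3LYP-D3(BJ)/def2-SVP in the gas phase for the methoxy member, -35.7 kcal/mol, and that for the acetoxy member, -35.1 kcal/mol, are about the same.

Returning to the barriers for a second reading, the barrier in electronic energy above the separated molecules at B3LYP-D3(BJ)/def2-SVP in the gas phase for the methoxy member, 11.4 kcal/mol, is lower than that for the acetoxy member, 16.7 kcal/mol.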